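A: The problem as set. Take the reaction `C[C@@H:4]([C:7](O)=[O:3])[C:2](N)=O>>C/[CH:4]=[C:7](\O)[O:3][C:2](N)=O`. How high is the barrier, and how long are C2-O3 and C4-C2 at the transition state? On the convention: the level is B3LYP-D3/TZVP in the gas phase and the energies are given in electronic energy, unless something else is named; a barrier is counted from the reactant as the data set optimised it on its own. The energies are the RGD1 data set's own, at B3LYP-D3/TZVP; the set assigned the saddle point to this reaction with a trained classifier and reports no path followed from it at a DFT level; bond orders and charges are ours, at B3LYP-D3(BJ)/def2-SVP on the data set's geometries.

B: Read the structures for me, please.

A: In the reactant C4 bears a methyl group, the acid carbon C7 and the amide carbon C2. O3 is the doubly bonded oxygen on C7. In the product C2 is attached to O3, and C4 has only C7 and the methyl group as carbon neighbours. C2-O3 forms and C4-C2 breaks. C4-C7 rises to a double bond, and C7-O3 drops to a single bond. The amide group keeps its nitrogen and its own oxygen in both pictures.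

B: Which atoms make up the reacting ring?

A: C4, C7, O3 and C2, a ring of four atoms. C2 is the atom that changes partners.

B: What would one say about the height from the structures alone?

A: The forecaster reasoned that a ring this small would give the shifting carbon poor orbital overlap with both partners. It reasoned that no base and no proton relay would be at hand to help. The forecaster thought the nitrogen lone pair would steady C2 somewhat, but it thought that this would not make the amide group a good migrating group. A high barrier was expected on those grounds.

B: And the calculated value?

A: The calculation gives a barrier of 69.9 kcal/mol in electronic energy at B3LYP-D3/TZVP in the gas phase (above the reactant as the data set optimised it on its own). On the height, the blind forecast of 56.0 kcal/mol for the barrier in electronic energy at B3LYP-D3/TZVP in the gas phase (above the reactant as the data set optimised it on its own) came out 13.9 kcal/mol too low.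

B: How do the two sides compare in energy?

A: The calculation gives a reaction energy of 22.9 kcal/mol in electronic energy at B3LYP-D3/TZVP in the gas phase (between the molecules of the two sides, each as the data set optimised it on its own). For the way back it gives a 47.0 kcal/mol reverse barrier in electronic energy at B3LYP-D3/TZVP in the gas phase (above the product as the data set optimised it on its own).

B: Now the geometry. What was pictured for the ring?

A: The forecaster pictured a tight ring in which C2 would be held partly by carbon and partly by oxygen. It expected the old bond to be clearly stretched, and it expected the new bond to be still long.

B: The new bond, then.

A: The saddle point shows a C2-O3 distance of 1.81 Å at the transition state. On that distance, the forecast of 1.85 Å for C2-O3 came out 0.04 Å too long, which counts as a hit.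

B: And the old one?

A: There the calculation gives a C4-C2 distance of 2.19 Å. On that distance, the forecast of 2.05 Å for C4-C2 came out 0.14 Å too short, which counts as a hit.

B: Do the bond orders show C2 held from both sides?

A: A word on terms: by bond order is meant the Wiberg bond order in the IAO basis, by charge the IAO charge, at B3LYP-D3(BJ)/def2-SVP on the data set's geometries. The saddle point has a C2-O3 bond order of 0.42 at the transition state and a C4-C2 bond order of 0.30. On how much each has changed: C2-O3 has made 42% of its change in bond order, and C4-C2 has made 67% of its change in bond order.

B: What of the two bonds in the backbone of the ring?

A: The calculation gives a C4-C7 bond order of 1.32 and a C7-O3 bond order of 1.27.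

B: Where does the charge sit?

A: The calculation puts a charge of 0.54 e on C2, a charge of -0.31 e on C4 and a charge of -0.49 e on O3.

B: And the position of the saddle point as a whole?

A: By the bond orders, on average the two forming and breaking bonds stand at 55% of their change in bond order, and the saddle point is central.

Answer: a barrier of 69.9 kcal/mol in electronic energy at B3LYP-D3/TZVP in the gas phase (above the reactant as the data set optimised it on its own); C2-O3 at 1.81 Å and C4-C2 at 2.19 Å at the transition state.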